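`CC(C)(C)[CH:4]=[N+:1]=[N-:6].C[C:3]#[CH:9]`

A tert-butyl group and one hydrogen sit on C4 of `CC(C)(C)[CH:4]=[N+:1]=[N-:6]`, and C4 is bonded to N1, the middle atom of the diazo unit, which carries the formal positive charge. N6 stands at the end of that chain, bears the formal negative charge and has no other substituent. In `C[C:3]#[CH:9]` a methyl group sits on C3 and one hydrogen on C9, and these two carbons share the triple bond. The drawn product is `CC(C)(C)[C@H:4]1[N:1]=[N:6][CH:9]=[C:3]1C`. Its ring has five atoms. The tert-butyl group stays on C4 and the methyl group on C3, and these two carbons are now neighbours, while C9 keeps its hydrogen and is bonded to N6.

As drawn, from left to right, this step is a 1,3-dipolar cycloaddition of a diazo compound to an alkyne.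

Two bonds form: C4-C3 joins the carbon with the tert-butyl group to the carbon with the methyl group, and N6-C9 joins the end nitrogen to the carbon with the hydrogen. C4 and N6 come from the diazo compound, C3 and C9 from the alkyne. Each new bond thus links one end of the diazo chain to one carbon of the alkyne, and N1 gains no new bond to either carbon. C4-N1 drops to a single bond. C3-C9, triple in the alkyne, is double in the ring as drawn.

The drawn structures leave three things open: where the transition state lies, how high it stands and how far the bond changes have come there. Numbers are needed for these. Unless something else is named, an energy here is an electronic energy at B3LYP-D3(BJ)/def2-SVP in the gas phase and a barrier is counted from the complex of the two partners. The charges are IAO charges and the bond orders are of Wiberg's kind, in the IAO basis.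

Where, then, does the transition state lie? The transition state is reached at 33% of the stretch of the path in which the bonds change. The atom pairs to look at there are C4 with C3 and N6 with C9. 33% into the stretch of the path in which the bonds change, the electronic energy at B3LYP-D3(BJ)/def2-SVP in the gas phase stands at 19.1 kcal/mol above the complex of the two partners; C4-C3 is 2.32 Å long (bond order 0.30), N6-C9 is 2.25 Å long (0.28).

How high does the transition state stand? The calculation gives a barrier of 19.1 kcal/mol in electronic energy above the complex of the two partners at B3LYP-D3(BJ)/def2-SVP in the gas phase. Beside it stands a barrier of 21.2 kcal/mol in electronic energy above the complex of the two partners at ωB97M-V/def2-TZVP//B3LYP-D3(BJ)/def2-SVP in the gas phase.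

How far have the bond changes come at the transition state? Judged by how far the bond changes have come at the transition state, 27% on average (under 40% early, over 60% late), the transition state is early; the per cent of the stretch says where it lies on the way, which is another measure. Along the path the bonds change in one stage.

What has become of C4-C3 and N6-C9 toward the close of the stretch? 96% into the stretch of the path in which the bonds change, the electronic energy at B3LYP-D3(BJ)/def2-SVP in the gas phase stands at 38.7 kcal/mol below the complex of the two partners; C4-C3 is 1.62 Å long (bond order 0.96), N6-C9 is 1.55 Å long (1.01). From the point at 96% of that stretch the energy has 11.4 kcal/mol yet to fall to the minimum at the product end of the path. The whole step has a -50.1 kcal/mol reaction energy in electronic energy between the minima at the two ends of the path at B3LYP-D3(BJ)/def2-SVP in the gas phase.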